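`CO[c:3]1[cH:4][cH:5]o[cH:2]1.C1CC1[CH:6]=[O:9]`

A methoxy group on C3 and a cyclopropyl ring on C6 are the groups at the reacting atoms of `CO[c:3]1[cH:4][cH:5]o[cH:2]1.C1CC1[CH:6]=[O:9]>>CO[C:3]1=[CH:4][C@H:5]2O[C@@H:2]1[C@@H:6](C1CC1)[O:9]2`. As drawn, from left to right, this step is a hetero-Diels-Alder reaction of a diene with a heterodienophile.

What is the diene? It is the furan `CO[c:3]1[cH:4][cH:5]o[cH:2]1`, a ring of five atoms: C2, C3, C4, C5 and one oxygen. That oxygen joins C2 and C5, the two ends of the diene. Drawn with its double bonds placed, the furan has C2-C3 and C4-C5 as double bonds, with the single bond C3-C4 between them. C2, C4 and C5 each carry one hydrogen. C3 carries the methoxy group and stands next to C2, one of the two ends.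

What is the heterodienophile? It is the aldehyde `[O:9]=[CH:6]C1CC1`, with C6-O9 as its double bond. C6 bears one hydrogen and the cyclopropyl group, a ring of three carbons joined to C6 through one of them. O9 bears no other group.

Which bonds change? Two bonds form: C2-C6 and C5-O9. C3-C4 rises to a double bond. C2-C3 drops to a single bond. C4-C5 drops to a single bond. C6-O9 drops to a single bond.

What is new in the product? `CO[C:3]1=[CH:4][C@@H:5]2[O:9][C@H:6](C3CC3)[C@H:2]1O2` is a bridged bicycle with C2 and C5 as its bridgeheads. The furan oxygen forms one bridge, C3 and C4 a second, C6 and O9 the third. C5 now bears two oxygens, C6 is a saturated carbon that keeps the cyclopropyl group, and the methoxy group stands on the new double bond at C3.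

Barriers from the separated molecules, in electronic energy, in the gas phase, on geometries optimised at B3LYP-D3(BJ)/def2-SVP. This step's barrier is 28.8 kcal/mol at B3LYP/def2-SVP and 21.6 kcal/mol at B3LYP-D3(BJ)/def2-SVP: it moves by -7.2 kcal/mol. That move has a median of -7.2 kcal/mol in its class (638 steps computed alike) and runs from -8.9 kcal/mol to -6.0 kcal/mol in eight of ten: this step lies inside that span. Add the class's median to a barrier at B3LYP/def2-SVP: in eight of ten or more of these steps the sum lay within 1.7 kcal/mol of the barrier at B3LYP-D3(BJ)/def2-SVP; on a next step of the class allow for as much. Held against this step: the sum, 21.6 kcal/mol, lies 0.0 kcal/mol from the barrier at B3LYP-D3(BJ)/def2-SVP, 21.6 kcal/mol: inside the allowance.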